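The reactant `N#C[c:7]1[cH:6][cH:5][o:3][cH:9]1` is a ring of five atoms: the oxygen O3 and four carbons. O3 is bonded to C9 on one side and to C5 on the other. C7 sits between C9 and C6 and bears the cyano group. C6 bears the hydrogen H6 and is bonded to C5. With its labels the step is written `N#C[c:7]1[cH:9][o:3][cH:5][cH:6]1>>N#C[C@H:7]([CH:9]=[O:3])[C:6]#[CH:5]`.

Which bonds must change to reach `[CH:5]#[C:6][C@H:7](C#N)[CH:9]=[O:3]`? H6 leaves its carbon, and C6-H6 breaks. The same hydrogen lands on the neighbouring carbon, and C7-H6 forms. The ring opens at the oxygen, where O3-C5 breaks. In the open chain C7 carries four different groups: the former H6, the cyano group, a formyl group made of C9 and O3, and an alkynyl group made of C6 and C5.

What would one expect from the structures alone? The forecaster reasoned that the cost should come from taking the ring's stabilisation apart and from moving a hydrogen between two adjacent carbons through a tight three-centre arrangement. It thought that the cyano group on C7 would help somewhat by taking up the charge that arrives with the hydrogen. The forecaster expected a barrier beyond reach near room temperature, of the kind it associated with the unimolecular break-up of such rings.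

On the sequence, the forecaster expected the old bond to H6 to lengthen before the new one to C7 is made. It pictured the transition state as the hydrogen in flight with the ring still closed, and it expected that state to be central on the path. The forecaster thought that the carbene-like C6 would then push out the oxygen, so that the ring would open as a second stage of the same path.

Two conventions are needed for what follows. For the energies, unless something else is named, an energy here is an electronic energy at B3LYP-D3(BJ)/def2-SVP in the gas phase, and a barrier is counted from the minimum at the reactant end of the path. For the bonds, bond orders are Wiberg bond orders in the IAO basis and charges are IAO charges.

Where does H6 stand at the top of the path, and what has become of the ring bond there? In the calculation, at 25% of the stretch of the path in which the bonds change the electronic energy at B3LYP-D3(BJ)/def2-SVP in the gas phase is 98.4 kcal/mol above the minimum at the reactant end of the path, with C7-H6 at 1.17 Å (bond order 0.63), C6-H6 at 1.55 Å (0.19), O3-C5 at 1.41 Å (1.02). The transition state lies at 25% of the stretch of the path in which the bonds change.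

How high is this point? The optimised saddle point has a barrier of 98.4 kcal/mol in electronic energy above the minimum at the reactant end of the path at B3LYP-D3(BJ)/def2-SVP in the gas phase. A single-point energy on the same geometry gives a barrier of 95.6 kcal/mol in electronic energy above the minimum at the reactant end of the path at ωB97M-V/def2-TZVP//B3LYP-D3(BJ)/def2-SVP in the gas phase. Against these numbers, the blind forecast of 66.0 kcal/mol for the barrier in electronic energy above the minimum at the reactant end of the path at B3LYP-D3(BJ)/def2-SVP in the gas phase lies 32.4 kcal/mol under the calculated value.

Where on the way between the two ends does the saddle point belong? The blind forecast that the transition state would be central holds: judged by how far the bond changes have come, the transition state is central.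

Next comes the bond between the oxygen and C5, which is what to look at beyond the top. At the product end of the stretch, at 100% of the stretch of the path in which the bonds change the electronic energy at B3LYP-D3(BJ)/def2-SVP in the gas phase is 76.0 kcal/mol above the minimum at the reactant end of the path, with C7-H6 at 1.11 Å (bond order 0.86), C6-H6 at 2.09 Å (0.00), O3-C5 at 2.12 Å (0.15).

Do the hydrogen shift and the ring opening go one after the other? Computed bond orders show that along the path C6-H6 changes before O3-C5, and along the path O3-C5 lags behind C7-H6.

Does that make separate stages? On the shape of the path, the blind forecast that the path would run in two stages does not hold: the path has a single stage.

There remains the pair of bonds to H6 themselves. For these two, the forecast that C6-H6 would change before C7-H6 along the path stays open: the calculation does not settle it.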